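`C/[CH:7]=[C:1](/[C:2](=[OH+])[CH:9]=[CH2:5])[O:4]C`

The bond you have to make is C5-C7; no bond has to break outright, and you can read both facts off the reaction as drawn: `C/[CH:7]=[C:1](/[C:2](=[OH+])[CH:9]=[CH2:5])[O:4]C>>C[C@@H:7]1[CH2:5][CH+:9][C:2](O)=[C:1]1[O:4]C`. As drawn, from left to right, this step is a Nazarov cyclisation.

Take the reactant apart, label by label. C2 carries the protonated carbonyl oxygen, so the positive charge is drawn on that oxygen. C2 has two carbon neighbours, C1 and C9. On one side, C9 is double-bonded to the methylene end C5, and together these two atoms make up a vinyl group. On the other side, C1 is double-bonded to C7. C1 also carries the methoxy group through O4, and C7 carries a methyl group and one hydrogen. So you have two carbon-carbon double bonds, one on each side of C2, and the outer carbons C5 and C7 are the atoms that the new bond joins.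

Now read the product the same way. It is drawn as a five-membered ring that carries a methyl group, a methoxy group and a hydroxyl group. C5-C9 drops to a single bond, and so does C1-C7, while C1-C2 rises to a double bond. In the drawing, the positive charge now stands on C9, the oxygen on C2 is a hydroxyl oxygen, and C7 is a stereocentre.

The path runs in one stage. For the walk along it, take this convention: unless something else is named, an energy here is an electronic energy at B3LYP-D3(BJ)/def2-SVP in the gas phase, and a barrier is counted from the minimum at the reactant end of the path. For the bonds, the bond orders are of Wiberg's kind, in the IAO basis.

Start from the reactant end and keep your eye on C5 and C7: at 25% of the stretch of the path in which the bonds change the electronic energy at B3LYP-D3(BJ)/def2-SVP in the gas phase is 7.3 kcal/mol above the minimum at the reactant end of the path, with C5-C7 at 2.51 Å (bond order 0.20).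

Where does the transition state lie? The transition state comes at 39% of the stretch of the path in which the bonds change.

How high does the path stand there? Its height comes out as an 8.6 kcal/mol barrier in electronic energy above the minimum at the reactant end of the path at B3LYP-D3(BJ)/def2-SVP in the gas phase. Beside it stands a 9.4 kcal/mol barrier in electronic energy above the minimum at the reactant end of the path at ωB97M-V/def2-TZVP//B3LYP-D3(BJ)/def2-SVP in the gas phase.

How far has the bond change come at the transition state? Judged by how far the bond change has come at the transition state, 30% (under 40% early, over 60% late), the transition state is early; the per cent of the stretch says where it lies on the way, which is another measure.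

Now turn to the new bond itself: at which point of the stretch is C5-C7 half changed? C5-C7 is half changed at 52% of the stretch of the path in which the bonds change.

Then look at C5 and C7 again: at 76% of the stretch of the path in which the bonds change the electronic energy at B3LYP-D3(BJ)/def2-SVP in the gas phase is 8.4 kcal/mol below the minimum at the reactant end of the path, with C5-C7 at 1.75 Å (bond order 0.84).

At 76% of that stretch the path is not yet at its end: the energy there lies 16.2 kcal/mol above the minimum at the product end of the path. The calculation gives a reaction energy of -24.6 kcal/mol in electronic energy between the minima at the two ends of the path at B3LYP-D3(BJ)/def2-SVP in the gas phase.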